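We begin with what the forecaster could see, and what it could not. It saw the structures, the bonds that change, the level and the medium, and it saw none of the calculation's numbers. Let us put the step on the board: `C[C:2](C)([CH:7]=[CH2:6])[O:8][c:10]1ccc2c3c(Oc4c5c([nH]cc5C5=C3C(=O)NC5=O)ccc4)[nH][c:3]2[cH:5]1>>O1c2c(C3C(=O)NC(C=3c3c4c1cccc4[nH]c3)=O)c1C=C[C:10](=[O:8])[C@H:5]([CH2:6][CH:7]=[C:2](C)C)[c:3]1[nH]2`. What happens here is a Claisen shift of an allyl aryl ether.

Let us read the drawing slowly. In the reactant O8 joins C10 of a six-membered carbon ring to C2, and C2 carries two methyl groups and a vinyl group made of C7 and C6. C5 is the ring carbon between C10 and C3, with one hydrogen on it, and C3 carries the ring nitrogen. In the product C5 carries C6 and keeps its hydrogen, C10 is a carbonyl carbon with O8 on it, and C2 and C7 share a double bond. One bond forms, C6-C5, and one breaks, C2-O8. We also see that O8-C10 and C7-C2 each rise to a double bond, while C6-C7, C10-C5 and C3-C5 each drop to a single bond.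

The forecaster reasoned that the two methyl groups on C2 would weaken C2-O8. It expected them to lower the barrier. It reasoned that the ring nitrogen would enrich C5 and favour the attack of C6. It expected the imide-bearing framework to withdraw some density and work against this. From these points the forecaster inferred a single figure for the barrier. The forecaster reasoned that the tertiary carbon would make the transition state dissociative, so C2-O8 should be strongly stretched there. It thought that C6-C5 should stay long because the ring would resist bonding until late.

Let us open the calculation. OrbMol v2 (a neural network potential) produced energies and geometries. For the energies, the scale is gas-phase electronic energy, from the starting minimum. The calculation puts this step at a barrier of 31.8 kcal/mol. The blind guess of 30.0 kcal/mol for the barrier lay 1.8 kcal/mol too low. Across the step as a whole we find a reaction energy of 2.3 kcal/mol between the minima at either end. The path began from one initial conformer.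

How far have the bonds changed at the saddle point? Bond orders are of Wiberg's kind, by GFN2-xTB. The two bonds that we marked on the drawing come in at a bond order of 0.33 for C6-C5 in the transition state and a bond order of 0.27 for C2-O8. Around the ring and at O8 the saddle point carries a bond order of 1.44 for O8-C10, a bond order of 1.20 for C10-C5 and a bond order of 1.23 for C3-C5. On the three-carbon side we read a bond order of 1.39 for C7-C2 and a bond order of 1.49 for C6-C7.

Now we turn to the distances, beginning with the bond that breaks. The reactant has a C2-O8 distance of 1.45 Å at the path's reactant end, and the saddle point has a C2-O8 separation of 2.11 Å at the saddle. The guess of 2.35 Å for C2-O8 ended up 0.24 Å too long. For the bond that forms, the product has C6-C5 measuring 1.56 Å at the path's end, and the saddle point has a C6-C5 length of 2.19 Å at the saddle point. The forecast of 2.45 Å for C6-C5 turned out 0.26 Å too long. The potential approximates ωB97M-V in def2-TZVPD. The energy of the saddle point was lowered by three tenths of a kcal/mol, to match DFT on similar steps.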